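Let us stand at the board and read what is drawn. Two molecules sit here, `[BH3-:8][NH3+:9]` and `CC(C)(c1ccncc1)[CH:5]=[O:2]`. In the first, B8 and N9 are bonded to each other; B8 carries three hydrogens, H8 among them, and a formal minus charge, and N9 carries three hydrogens, H9 among them, and a formal plus charge. In the second, C5 is a carbonyl carbon: it bears one hydrogen and a double bond to O2, and its neighbour is a carbon with two methyl groups and a pyridine ring. Written out, the step is `[BH3-:8][NH3+:9].CC(C)(c1ccncc1)[CH:5]=[O:2]>>[BH2:8][NH2:9].CC(C)(c1ccncc1)[CH2:5][OH:2]`. As drawn, from left to right, this step is a transfer of two hydrogens from an amine borane to a carbonyl group.

On the right side, B8 and N9 keep two hydrogens each and have lost their formal charges, while C5 has taken H8 and O2 has taken H9. We can do the bookkeeping from that. H9-O2 and H8-C5 form. H9-N9 and B8-H8 break. C5-O2 drops to a single bond. H8 and H9 leave two atoms that are bonded to each other and arrive on two atoms that are bonded to each other. What the drawing leaves open is where the saddle point lies, how high it stands, and how these bonds move against one another.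

Two conventions go on the board next. Barriers are counted from the complex of the two partners; unless something else is named they are given in electronic energy, in the gas phase, at B3LYP-D3(BJ)/def2-SVP. By bond order is meant the Wiberg bond order in the IAO basis.

Now we follow the path. Watching H9 and H8, we find that at 1% of the stretch of the path in which the bonds change the electronic energy at B3LYP-D3(BJ)/def2-SVP in the gas phase is 3.0 kcal/mol above the complex of the two partners, with H9-O2 at 1.78 Å (bond order 0.07), H8-C5 at 2.01 Å (0.07), H9-N9 at 1.04 Å (0.82), B8-H8 at 1.23 Å (0.89).

Where does the transition state lie? The transition state comes at 44% of the stretch of the path in which the bonds change. How high does it stand? The calculation finds a barrier in electronic energy above the complex of the two partners at B3LYP-D3(BJ)/def2-SVP in the gas phase that comes to 8.3 kcal/mol. Beside it stands a barrier in electronic energy above the complex of the two partners at ωB97M-V/def2-TZVP//B3LYP-D3(BJ)/def2-SVP in the gas phase that comes to 11.7 kcal/mol.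

How far have the bond changes come there? Judged by how far the bond changes have come at the transition state, 37% on average (under 40% early, over 60% late), the transition state is early; the per cent of the stretch says where it lies on the way, which is another measure. Which of the two new bonds has come further, H9-O2 or H8-C5? H8-C5 is further along than H9-O2 at the transition state. And at H9, how do the new bond and the old one stand against each other there? H9-O2 and H9-N9 are about equally far along at the transition state.

Do H9-O2 and H9-N9 change together or one after the other along the path? Along the path H9-O2 and H9-N9 change together. As for the shape of the path, along the path the bonds change in one stage.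

We return to H9 and H8 once more, and find that at 97% of the stretch of the path in which the bonds change the electronic energy at B3LYP-D3(BJ)/def2-SVP in the gas phase is 12.9 kcal/mol below the complex of the two partners, with H9-O2 at 0.97 Å (bond order 0.79), H8-C5 at 1.11 Å (0.88), H9-N9 at 1.87 Å (0.08), B8-H8 at 1.95 Å (0.06). At 97% of that stretch the path is not yet at its end: the energy there lies 6.0 kcal/mol above the minimum at the product end of the path. For the step as a whole we have a reaction energy in electronic energy between the minima at the two ends of the path at B3LYP-D3(BJ)/def2-SVP in the gas phase that comes to -18.9 kcal/mol.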